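The bonds to be made in `C/[N+:9]([CH2-:1])=[CH:4]/C.COC[C:6]#[CH:2]>>COC[C:6]1=[CH:2][CH2:1][N:9](C)[C@@H:4]1C` are C4-C6 and C1-C2, each joining a carbon of the first molecule to a carbon of the second, and neither molecule is drawn as losing a bond outright: the C4-N9 double bond drops to a single bond, and the C6-C2 triple bond becomes a double bond. The first molecule is overall neutral, with formal charges of opposite sign on adjacent atoms. N9 is positive and carries a methyl group, and C1, bonded to it, is a negatively charged methylene end. C4, on the other side of N9, bears one hydrogen and a methyl group. The second molecule, methyl propargyl ether, ends in C2, which bears one hydrogen; its neighbour C6 bears the methoxymethyl group. The product has a new ring of five atoms and carries no formal charges: N9 is a neutral ring amine nitrogen, C4 is a saturated stereocentre, C1 is a ring methylene, and C6 and C2 are the alkene carbons.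

For this reaction's class there is a card (the numbers of one class's reactions, counted together), made from 33 reactions that we computed ourselves; as drawn, each is a 1,3-dipolar cycloaddition of an azomethine ylide to an alkyne; these reactions all pair an azomethine ylide with a terminal alkyne; of each the card counts the path that bonds the substituted carbon of the alkyne to the substituted carbon end of the dipole and takes the dipole in the form with the group on its substituted carbon end trans to its N-methyl group; in all they have 8 to 11 non-hydrogen atoms. Electronic energies throughout, at ωB97M-V/def2-TZVP//B3LYP-D3(BJ)/def2-SVP in the gas phase; barriers are measured from the separated molecules. The barriers on the card centre on a median of 1.0 kcal/mol and, for eight of ten, stay between -1.0 kcal/mol and 3.8 kcal/mol. The card checks itself: one member is left out and estimated by the median of the rest, and so each in turn; the mean miss is 1.9 kcal/mol, and for 58% of the members the estimate comes within two kcal/mol. Made without this reaction, the estimate is 1.1 kcal/mol. Computed, this reaction's barrier comes to -0.5 kcal/mol. Counted from the separated molecules this barrier is negative: the two first bind to a complex, and the saddle point still lies below where they started. Against the card's middle eight tenths this barrier lies inside the span. At 1.6 kcal/mol too high, the estimate's miss is about as large as the card's mean error of 1.9 kcal/mol. Of the two forming bonds the card counts, in each reaction, the shorter and the longer; at the saddle point, for the shorter forming bond (C1-C2 here) eight of ten of the card's reactions have 2.29 Å to 2.53 Å, the card estimates 2.44 Å, and the calculation gives 2.47 Å; for the longer forming bond (C4-C6 here) eight of ten of the card's reactions have 2.52 Å to 2.72 Å, the card estimates 2.61 Å, and the calculation gives 2.52 Å.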